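The forecaster thought first of a ring closure in one go, a four-carbon unit adding across a double bond. The drawn structures say what has to happen. In `F[C:5]([CH:8]=[CH2:4])=[CH2:9].C/[CH:7]=[CH:1]/C=O>>C[C@H:7]1[CH2:9][C:5](F)=[CH:8][CH2:4][C@@H:1]1C=O` the new bonds are C4-C1 and C9-C7, and with them a six-membered ring closes. The fluorine stands on C5, the methyl group on C7, and the aldehyde group on C1. To fix the names, partner A is `[CH2:4]=[CH:8][C:5](=[CH2:9])F`, which bears C4, C5, C8 and C9, and partner B is `C/[CH:7]=[CH:1]/C=O`, which bears C1 and C7.

The forecaster reasoned that the fluorinated molecule would give electron density and that the enal would take it. It thought that the fluorine would push density onto the neighbouring end, C9. It reasoned that the aldehyde would make C7 the carbon most open to attack. The forecaster concluded that C9-C7 should run ahead of C4-C1 and should be the shorter of the two contacts at the saddle point. The methyl group on C7 was expected to take back part of that unevenness, so the two distances were expected to lie close to each other. The forecaster pictured both contacts as still long, and it expected a transition state that comes early on the path. On the barrier, the forecaster argued that the exo approach would give up some stabilisation. It thought that the methyl group would make the enal a poorer acceptor and would add a cost of its own, while the fluorine was expected to help the other molecule only mildly. Starting from a usual value for a plain case, the forecaster judged that these effects would push the barrier upward.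

Now to the optimised saddle point, where the reacting atoms form a ring of six, exo, with the aldehyde s-cis. It is a true saddle point, with a single imaginary frequency of 462i cm-1. The contact next to the aldehyde comes out as C4-C1 measuring 2.54 Å at the transition state. On that distance, the forecast of 2.42 Å for C4-C1 came out 0.12 Å too short, which counts as a hit. The contact at the methyl-bearing carbon is C9-C7 measuring 2.04 Å. The forecast of 2.22 Å for C9-C7 came out 0.18 Å too long. The two distances lie further apart than the forecaster expected. In the motion that carries the system over the top, C9-C7 makes up 76% of the stretching of the two forming bonds in the imaginary mode.

How far has the bonding come at this point? A word on the bookkeeping: the bond orders are of Wiberg's kind, in the IAO basis and the charges are IAO charges, at B3LYP-D3(BJ)/def2-SVP. By that count, C4-C1 stands at 25% of its change in bond order at the transition state, and C9-C7 stands at 48% of its change in bond order. For the pair, on average the two forming bonds stand at 36% of their change in bond order. As to where the saddle point lies on the path, the blind forecast that the transition state would be early holds: this is an early transition state. Electron density has also moved between the two molecules: partner A has given up 0.12 e of charge at the transition state.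

What does it cost to get there? For the energies, what follows is electronic energy at ωB97M-V/def2-TZVP on geometries from B3LYP-D3(BJ)/def2-SVP in the gas phase wherever nothing else is named, with each barrier counted from the separated molecules. Bending the two molecules into their shapes at the saddle point has its price: the electronic distortion energy of partner B at B3LYP-D3(BJ)/def2-SVP in the gas phase, 14.2 kcal/mol, is smaller than that of partner A, 18.2 kcal/mol. Against this stands an electronic interaction energy of -20.2 kcal/mol between the two distorted partners at the transition state at B3LYP-D3(BJ)/def2-SVP in the gas phase. The ring closure itself comes with a reaction energy in electronic energy between the separate, relaxed molecules of the two sides at ωB97M-V/def2-TZVP//B3LYP-D3(BJ)/def2-SVP in the gas phase that comes to -43.1 kcal/mol. The climb depends on the method used, and the barrier in electronic energy above the separated molecules in the gas phase, always with the saddle point and the minima on both sides as optimised at B3LYP-D3(BJ)/def2-SVP, comes to 12.3 kcal/mol at B3LYP-D3(BJ)/def2-SVP, 18.3 kcal/mol at M06-2X/def2-TZVP, 15.8 kcal/mol at ωB97X-D/def2-SVP, 19.8 kcal/mol at ωB97X-D/def2-TZVP and 19.4 kcal/mol at ωB97M-V/def2-TZVP. For the height of the climb, the blind forecast of 22.0 kcal/mol for the barrier in electronic energy above the separated molecules at ωB97M-V/def2-TZVP//B3LYP-D3(BJ)/def2-SVP in the gas phase came out 2.6 kcal/mol too high.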